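Start with what the drawing gives and take nothing else on trust. In `CC[CH2:9][C:4](=O)[N:5]=[N+:1]=[N-:6]` the carbonyl carbon C4 carries three partners: a doubly bonded oxygen, the methylene carbon C9, which begins a propyl chain, and N5, the atom through which the azide group is attached. Along that group run N5, N1 and N6, with the positive formal charge on N1 and the negative one on N6.

The products are `CC[CH2:9][N:5]=[C:4]=O` and `[N:1]#[N:6]`. Count what has to happen between the two sides. The propyl chain has moved: C9 stands on N5 in the product, and C4 has kept its oxygen. So C9-N5 is a new bond, C9-C4 breaks, and N5-N1 breaks: one bond forms and two break. C4-N5 rises to a double bond. N1-N6, drawn double on the left, is drawn triple on the right.

The drawing fixes the two ends of the reaction and tells nothing of the way between them. What has to be known? How high is the barrier, where on the path does the transition state lie, and do the three bonds change together or one after the other? Each claim from here on has to rest on a quantity from the calculation, and the terms of those quantities come next. The level is B3LYP-D3(BJ)/def2-SVP in the gas phase and the energies are given in electronic energy, unless something else is named; a barrier is counted from the minimum at the reactant end of the path. The bond orders are of Wiberg's kind, in the IAO basis.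

Three distances are worth watching along the path: the gap between C9 and N5, and the two bonds that have to break. Take them at the reactant end of the stretch. 1% into the stretch of the path in which the bonds change, the electronic energy at B3LYP-D3(BJ)/def2-SVP in the gas phase stands at 13.6 kcal/mol above the minimum at the reactant end of the path; C9-N5 is 2.39 Å long (bond order 0.02), C9-C4 is 1.53 Å long (0.95), N5-N1 is 1.40 Å long (1.25).

The sceptic's next demand is the height of the summit. The climb comes out as a 36.1 kcal/mol barrier in electronic energy above the minimum at the reactant end of the path at B3LYP-D3(BJ)/def2-SVP in the gas phase. Beside it stands a 27.6 kcal/mol barrier in electronic energy above the minimum at the reactant end of the path at ωB97M-V/def2-TZVP//B3LYP-D3(BJ)/def2-SVP in the gas phase.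

A barrier is a height, and the place of the summit is a separate question. The transition state lies at 25% of the stretch of the path in which the bonds change, and judged by how far the bond changes have come, the transition state is early.

Which bond carries the change at that point? Set N5-N1 against each of the other two. At the transition state, C9-N5 is less advanced than N5-N1, and at the transition state, N5-N1 is further along than C9-C4.

That describes one place, and the whole path is a further matter. Does the path break into stages, with a resting point between them? Along the path the bonds change in one stage. And what is the sequence of the bonds within it? Along the path C9-N5 lags behind N5-N1, and along the path C9-C4 lags behind N5-N1. At what point of the stretch does the bond to N1 reach its midpoint? N5-N1 is half changed at 17% of the stretch of the path in which the bonds change.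

One check remains, at the product end. The things to look at there are whether C9 has arrived on N5, and what is left between C9 and C4 and between N5 and N1. 97% into the stretch of the path in which the bonds change, the electronic energy at B3LYP-D3(BJ)/def2-SVP in the gas phase stands at 24.6 kcal/mol below the minimum at the reactant end of the path; C9-N5 is 1.51 Å long (bond order 0.89), C9-C4 is 2.11 Å long (0.06), N5-N1 is 2.72 Å long (0.01).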